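`c1ccc([C:3]#[N+:2][S-:8])cc1.COC(=O)CC[C:6]#[CH:1]>>COC(=O)CC[c:6]1[c:3](-c2ccccc2)[n:2][s:8][cH:1]1`

`c1ccc([C:3]#[N+:2][S-:8])cc1.FC(F)(F)OC[C:6]#[CH:1]>>FC(F)(F)OC[c:6]1[c:3](-c2ccccc2)[n:2][s:8][cH:1]1`

Each of the two reactions drawn here, read from left to right, is a 1,3-dipolar cycloaddition of a nitrile sulfide to an alkyne.

The single change between the two structures lies in the side chain of the alkyne, where a methylene group is bonded to C6. In the (methoxycarbonyl)methyl member, that methylene carries a (methoxycarbonyl)methyl group, a second methylene joined to the ester group. In the trifluoromethoxy member, it carries a trifluoromethoxy group, joined through oxygen. The changed group is one atom removed from C6 and is bonded to no atom that gains a bond. Both reactions share the same nitrile sulfide, in which C3 bears a phenyl ring and is triply bonded to N2, and N2 is bonded to S8. As drawn, N2 carries the positive formal charge and S8 the negative one. Each alkyne has a terminal triple bond, C6-C1, with a hydrogen on C1 and the side chain on C6. In both reactions two bonds form: C3-C6 and S8-C1. No bond breaks; C3-N2 and C6-C1, triple in the reactants, stand as ring bonds in the product. Each product is an isothiazole, a five-membered ring of C1, C6, C3, N2 and S8, with the phenyl ring on C3, the hydrogen on C1 and the side chain on C6.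

Electronic energy and the level B3LYP-D3(BJ)/def2-SVP apply to every barrier here; the zero of both barriers is the separated molecules; which barrier is the lower is said only for gaps over 1.0 kcal/mol; each structure is the one optimised in the gas phase, with the solvent model added by a single-point calculation. The (methoxycarbonyl)methyl member's barrier stands at 7.3 kcal/mol and the trifluoromethoxy member's at 6.1 kcal/mol in the gas phase; the gap is 1.2 kcal/mol, and the lower barrier is the trifluoromethoxy member's. The (methoxycarbonyl)methyl member comes to a barrier of 8.7 kcal/mol in a conductor-like polarizable continuum model of toluene, the trifluoromethoxy member to one of 7.4 kcal/mol; between the two lies a gap of 1.3 kcal/mol, the trifluoromethoxy member being the lower. Between the gas phase and the conductor-like model of toluene the two barriers move by +1.4 kcal/mol (the (methoxycarbonyl)methyl member) and +1.3 kcal/mol (the trifluoromethoxy member); the gap, the trifluoromethoxy member's barrier less the (methoxycarbonyl)methyl member's, goes from -1.2 kcal/mol to -1.3 kcal/mol: a move of 0.1 kcal/mol. Across 343 counted pairs of 273 reactions in this class, the median size of a barrier's move is 1.2 kcal/mol, that of a gap's move 0.1 kcal/mol; 0.3 kcal/mol or less is the move of eight gaps in ten; of the 116 pairs whose gap is called in the gas phase, the order in the conductor-like model of toluene is the same in 105, the reverse in none and too close to call in 11; this pair is one of those counted. If a further pair of this class is in question, the estimate of the gap in the conductor-like model of toluene is the gap in the gas phase, to within 0.3 kcal/mol in eight cases of ten; a single barrier is another matter: its median move, 1.2 kcal/mol, is at least twice the gap's, 0.1 kcal/mol; these numbers are on the change of medium alone, not on how true the continuum model is. This pair's gap moves by 0.1 kcal/mol, within the allowance of 0.3 kcal/mol; the pair's order holds: the trifluoromethoxy member has the lower barrier in the gas phase and in the conductor-like model of toluene.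

How often such an estimate holds was counted on some computed cases of the class; for further cases it may hold less often.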